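`C[C:5]([CH3:9])=[C:3](c1ncco1)[CH:1]=[O:7]>>C[C:5](=[CH2:9])/[C:3](c1ncco1)=[CH:1]\[OH:7]`

`CC(=O)O[C:3]([CH:1]=[O:7])=[C:5](C)[CH3:9]>>CC(=O)O/[C:3](=[CH:1]/[OH:7])[C:5](C)=[CH2:9]`

The two reactions shown share their class: either one, taken from left to right as drawn, is a [1,5] sigmatropic shift of hydrogen from a methyl group, cis to the carbonyl group, to the oxygen of an enone or enal, giving a dienol.

The single change between the two reactions is the group on C3: an oxazol-2-yl ring in the oxazol-2-yl member, joined through the ring carbon that lies between its nitrogen and its oxygen, and an acetoxy group in the acetoxy member, joined through its ester oxygen. On the left-hand side of each stands an enal: C1 is an aldehyde carbon with a double bond to O7, C3 has a double bond to C5, and C5 carries two methyl groups, one of them C9, which holds H9. On the right-hand side stands a dienol, with a hydroxyl group on C1 and a methylene end at C9. In both members the O7-H9 bond forms and the H9-C9 bond breaks. C9-C5 rises to a double bond and C3-C1 rises to a double bond, while C5-C3 drops to a single bond and C1-O7 drops to a single bond. On both sides the changed group stands on C3, the atom shared by C3-C1 and C5-C3. O7, H9 and C9 lie further off from it.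

In the solvent model no structure is relaxed again: reactants and products stand as optimised in the gas phase; lower means more negative or less positive, and a lower member is named only where the two differ by more than 1.0 kcal/mol; the four reaction energies are electronic energies, computed at B3LYP-D3(BJ)/def2-SVP; one definition serves both members: right-hand side less left-hand side, taken between the reactant and the product, each at its lowest located minimum.

For the reaction energy in the gas phase the calculation returns 6.9 kcal/mol for the oxazol-2-yl member and 13.4 kcal/mol for the acetoxy member: the oxazol-2-yl member is lower in reaction energy by 6.5 kcal/mol.

Taken in a conductor-like polarizable continuum model of acetonitrile, the reaction energy is 6.8 kcal/mol in the oxazol-2-yl member's case and 14.5 kcal/mol in the acetoxy member's; the two differ by 7.7 kcal/mol, with the oxazol-2-yl member the lower.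

The acetoxy member's reaction energy less the oxazol-2-yl member's equals the energy of an exchange on paper, in which the acetoxy member's reaction runs forwards and the oxazol-2-yl member's backwards.

Between the gas phase and the conductor-like model of acetonitrile the shifts in reaction energy are -0.1 kcal/mol for the oxazol-2-yl member, +1.1 kcal/mol for the acetoxy member; that takes the difference from +6.5 kcal/mol to +7.7 kcal/mol: a change of 1.2 kcal/mol.

For this class the count runs over 75 pairs, which draw on 67 reactions: this change of medium shifts a reaction energy by 0.8 kcal/mol and the difference within a pair by 0.2 kcal/mol, median sizes; in eight pairs out of ten the difference changes by at most 0.5 kcal/mol; ranking is possible in the gas phase for 44 pairs: in the conductor-like model of acetonitrile the ranking comes out the same in 42, opposite in none, too close to call in 2; this pair is part of that count.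

If the pair is a new one of this class, take the difference as it stands in the gas phase and use that value in the conductor-like model of acetonitrile: eight pairs out of ten stay within 0.5 kcal/mol; the ranking is kept in 42 of 44 ranked pairs; the 0.2 kcal/mol of a difference compares with 0.8 kcal/mol for a reaction energy on its own: at least double; what is measured is the change of medium, not the error of the continuum model.

For this pair the rule is off by 1.2 kcal/mol, a miss outside the 0.5 kcal/mol that covers eight pairs in ten; and the oxazol-2-yl member keeps the lower reaction energy from the gas phase to the conductor-like model of acetonitrile.

How often such an estimate holds was counted on some computed cases of the class; for further cases it may hold less often.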